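Two new bonds have to be made between `C[C:4]1=[CH:7][CH:8]=[CH:2]C1` and `FC[CH:9]=[O:5]`, one at C9 and one at O5, and their partners on the five-membered ring are the diene ends C2 and C4. C4 carries the methyl group, C2 a single hydrogen, and the fluoromethyl group stands on C9. One pairing joins C2 to C9 and C4 to O5, as drawn in `C[C:4]1=[CH:7][CH:8]=[CH:2]C1.FC[CH:9]=[O:5]>>C[C@@:4]12C[C@@H:2]([CH:8]=[CH:7]1)[C@H:9](CF)[O:5]2`; the other joins C4 to C9 and C2 to O5, as drawn in `C[C:4]1=[CH:7][CH:8]=[CH:2]C1.FC[CH:9]=[O:5]>>C[C@@:4]12C[C@@H:2]([CH:8]=[CH:7]1)[O:5][C@@H:9]2CF`. On either pairing, C9-O5 drops to a single bond, C4-C7 drops to a single bond, C2-C8 drops to a single bond, and C7-C8 rises to a double bond. The product is bicyclic in every case, with three bridges between C2 and C4: the ring methylene carbon, the pair C7 and C8, and the pair C9 and O5.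

Each pairing goes by two names, exo and endo, and that makes four paths from the same two molecules. The exo meta path leads to `C[C@]12C=C[C@H](C1)[C@H](CF)O2`, the exo ortho path to `C[C@]12C=C[C@H](C1)O[C@@H]2CF`, the endo ortho path to `C[C@]12C=C[C@H](C1)O[C@H]2CF` and the endo meta path to `C[C@]12C=C[C@H](C1)[C@@H](CF)O2`. On all four, the reacting atoms form a ring of six atoms at the transition state. Which of the four saddle points has the lowest barrier? What distinguishes the saddle points from one another, and how does the reaction energy of each path relate to its barrier?

To read the bonds at those saddle points, note that bond orders are Wiberg bond orders in the IAO basis, at B3LYP-D3(BJ)/def2-SVP. How far has each new bond come on the way to its product? In the exo form of the C2-C9 pairing, the calculation finds that C2-C9 has covered 55% of the way to its product bond order at the transition state of the exo meta path, and C4-O5 has covered 30% of the way to its product bond order. Turning to the exo form of the C4-C9 pairing, C4-C9 has covered 52% of the way to its product bond order at the transition state of the exo ortho path, and C2-O5 has covered 39% of the way to its product bond order. In the endo form of that pairing, C4-C9 has covered 52% of the way to its product bond order at the transition state of the endo ortho path, and C2-O5 has covered 38% of the way to its product bond order. Back on the C2-C9 pairing, now in its endo form, C2-C9 has covered 54% of the way to its product bond order at the transition state of the endo meta path, and C4-O5 has covered 32% of the way to its product bond order. And the location of these saddle points along the path? The transition state is central in all four paths.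

Now the heights of the four saddle points. Unless something else is named, an energy here is an electronic energy at ωB97M-V/def2-TZVP on geometries from B3LYP-D3(BJ)/def2-SVP in the gas phase and a barrier is counted from the separated molecules. In rising order of the barrier in electronic energy above the separated molecules at ωB97M-V/def2-TZVP//B3LYP-D3(BJ)/def2-SVP in the gas phase: the endo meta path, 13.2 kcal/mol; the exo meta path, 14.7 kcal/mol; the endo ortho path, 16.5 kcal/mol; the exo ortho path, 19.6 kcal/mol. Exo and endo can be compared directly within one pairing. In the meta pairing, the endo meta path is favoured over the exo meta path, of the paths computed, and the barrier in electronic energy above the separated molecules at ωB97M-V/def2-TZVP//B3LYP-D3(BJ)/def2-SVP in the gas phase of the endo meta path lies 1.5 kcal/mol below that of the exo meta path. Set beside the ortho paths, the barrier in electronic energy above the separated molecules at ωB97M-V/def2-TZVP//B3LYP-D3(BJ)/def2-SVP in the gas phase of the endo meta path lies 3.3 kcal/mol below that of the endo ortho path, and the barrier in electronic energy above the separated molecules at ωB97M-V/def2-TZVP//B3LYP-D3(BJ)/def2-SVP in the gas phase of the endo meta path lies 6.4 kcal/mol below that of the exo ortho path. The series as a whole has a range of 6.4 kcal/mol between the lowest and the highest value of the barrier in electronic energy above the separated molecules at ωB97M-V/def2-TZVP//B3LYP-D3(BJ)/def2-SVP in the gas phase in the series.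

What sets the four transition states apart beyond their heights? One question is how evenly each carries its two new bonds. In rising order of the synchronicity at the transition state: the exo meta path, 0.71, and the endo meta path, 0.74, about the same; the endo ortho path, 0.85, and the exo ortho path, 0.86, about the same. Which of the two new bonds has come further on the meta paths? At the transition state of the exo meta path, C4-O5 is less advanced than C2-C9, and at the transition state of the endo meta path, C4-O5 is less advanced than C2-C9.

Now the reaction energies. In rising order of the reaction energy in electronic energy between the separate, relaxed molecules of the two sides at ωB97M-V/def2-TZVP//B3LYP-D3(BJ)/def2-SVP in the gas phase: the endo meta path, -17.0 kcal/mol, and the exo meta path, -16.5 kcal/mol, about the same; the endo ortho path, -14.7 kcal/mol, and the exo ortho path, -14.2 kcal/mol, about the same. Does the reaction energy go along with the barrier here? Among the four paths, in every pair that differs in both, the lower barrier in electronic energy above the separated molecules at ωB97M-V/def2-TZVP//B3LYP-D3(BJ)/def2-SVP in the gas phase goes with the lower reaction energy between the separate, relaxed molecules of the two sides; in two further pairs the barrier differs though the reaction energy does not.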